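The forecaster had the drawn structures, the list of bonds that change, the method and the medium. It had no energy, no distance and no geometry from the calculation itself.

The starting material is `C1O[C@H]2CO[C@@H]12`, two four-membered rings sharing one carbon-carbon bond, each ring holding an oxygen. The labelled reaction is `C1O[C@@H]2[C@H]1[O:1][CH2:9]2>>C1O[C@@H]2[C@H]1[O+:1]=[C-:9]2.[H][H]`. C9 is a methylene carbon bonded to the ring oxygen O1, and it carries both H9a and H9b. In this step C9-H9a breaks and C9-H9b breaks, while H9a-H9b forms, so dihydrogen leaves from a single carbon. The three reacting atoms make a ring of three at the transition state. What stays is `[C-:9]1=[O+:1][C@H]2CO[C@@H]12`, with the ring skeleton and both stereocentres drawn as they were, and with C9 now holding only two neighbours next to O1.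

From these structures the forecaster reasoned that taking both hydrogens from one carbon should be very costly. It thought the oxygen next door would ease the electron shortage at C9 but would leave the product high in energy. The forecaster argued that the small ring would pinch the angle at C9, and it thought this would work against the product. The forecaster concluded that the transition state should therefore lie beyond the midpoint of the path. For the barrier the forecaster assumed that the reverse step, dihydrogen adding back to the two-coordinate carbon, would cost little. The forward barrier was therefore expected to stand only somewhat above the energy of the reaction. On the shape, the forecaster pictured an uneven transition state. One hydrogen was expected to move away from carbon and swing toward the other, and the other was expected to keep a greater part of its bond to C9. The guesses gave H9a the role of the hydrogen that would move out and H9b the role of the one that would stay close.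

Now to what the calculation gives, geometry before energy. The saddle point has lengths of 0.94 Å for H9a-H9b and 1.87 Å for C9-H9a and 1.29 Å for C9-H9b at the transition state. At the start the calculation gives a C9-H9a distance of 1.11 Å at the reactant end of the path and a C9-H9b distance of 1.10 Å. The free dihydrogen ends with an H9a-H9b distance of 0.76 Å at the product end of the path. The saddle point carries a single imaginary frequency of 880i cm-1, and the path runs in one stage.

How much bonding is left needs a definition: by bond order is meant the Wiberg bond order in the IAO basis, by charge the IAO charge, at B3LYP-D3(BJ)/def2-SVP. On that scale the bond order of C9-H9b at the transition state, 0.54, is larger than that of C9-H9a, 0.45. The new bond appears as H9a-H9b with a bond order of 0.42 at the transition state, and the bond to oxygen as C9-O1 with a bond order of 1.22. As an overall measure, on average the three forming and breaking bonds stand at 46% of their change in bond order. The calculation also gives a synchronicity of 0.93 at the transition state. The charges tell the two hydrogens apart: the calculation gives H9a with a charge of -0.07 e at the transition state and H9b with a charge of 0.14 e.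

For the energies a convention comes in: barriers are counted from the minimum at the reactant end of the path; unless something else is named they are given in electronic energy, in the gas phase, at ωB97M-V/def2-TZVP//B3LYP-D3(BJ)/def2-SVP. The calculation gives a reaction energy of 78.9 kcal/mol in electronic energy between the minima at the two ends of the path at ωB97M-V/def2-TZVP//B3LYP-D3(BJ)/def2-SVP in the gas phase. The climb to the saddle point comes out as a barrier of 94.1 kcal/mol in electronic energy above the minimum at the reactant end of the path at ωB97M-V/def2-TZVP//B3LYP-D3(BJ)/def2-SVP in the gas phase.

That leaves the four guesses, one at a time. On the height of the climb, the blind forecast of 88.0 kcal/mol for the barrier in electronic energy above the minimum at the reactant end of the path at ωB97M-V/def2-TZVP//B3LYP-D3(BJ)/def2-SVP in the gas phase came out 6.1 kcal/mol too low. On where the saddle point stands along the path, the blind forecast that the transition state would be late does not hold: the transition state is central. For the hydrogen that moves out, the blind forecast of 1.60 Å for C9-H9a at the transition state came out 0.27 Å too short. For the hydrogen that stays close to carbon, the forecast of 1.25 Å for C9-H9b came out 0.04 Å too short, which counts as a hit.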